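In the reaction `C1CN(C)CCN1c1nc2c[c:1]([Cl:5])cc(/N=C(/N(CC)CC)C)c2nc1N1CCN(CC1)C.c1c[c:7](ccc1F)[O-:2]>>c1c[c:7](ccc1F)[O:2][c:1]1cc2c(c(/N=C(\C)N(CC)CC)c1)nc(c(n2)N1CCN(CC1)C)N1CCN(CC1)C.[Cl-:5]`, C1 of the substrate carries Cl5, and the two ring neighbours of C1 each bear a hydrogen. At one position meta to C1, the ring carries a nitrogen double-bonded to a carbon, and that carbon bears a methyl group and a diethylamino group. The same ring is fused to a six-membered ring with two nitrogen atoms. Two of its carbons each carry a six-membered ring that holds two nitrogen atoms and a methyl group. In the 4-fluorophenoxide, O2 bears the formal negative charge and sits on C7, with the fluorine para to C7. As drawn, C1-O2 forms and C1-Cl5 breaks, and chloride leaves as the second product. As drawn, the step is an attack of an anionic nucleophile on a halogen-bearing aromatic carbon. How high is the barrier of this step, and does its value depend on the kind of energy and on the zero of the count? The origin of both energies and geometries is OrbMol v2, which is a neural network potential. Throughout, gas-phase electronic energy is meant, measured from the isolated molecules, except where stated. The saddle point has an 8.4 kcal/mol barrier in electronic energy above the isolated molecules. The next kind of energy on hand is free energy. The treatment of low modes after Grimme gives each vibration an entropy between that of a harmonic oscillator and that of a free rotor, nearer the rotor the softer the vibration, while zero-point energy and enthalpy stay harmonic. The calculation then yields a 21.4 kcal/mol barrier in free energy (298 K, 1 atm, low modes after Grimme) above the separate molecules. Put as a shift, free energy in place of electronic energy lifts the barrier counted from the isolated molecules by 13.0 kcal/mol. From where is the barrier counted? Two partners offer two zeros: the molecules apart, and the two joined in one minimum. The joined partners give a 31.3 kcal/mol barrier in electronic energy above the complex of both partners. From the two partners' complex the electronic barrier is 22.9 kcal/mol higher than from the separate molecules. In free energy, this step shows a 28.8 kcal/mol barrier in free energy above the complex of both partners. The step has a -15.2 kcal/mol reaction energy in electronic energy between the path's two minima, the products lying together as one complex (a count from the complex of the reactants, not from the separate molecules). The path began from one initial conformer. The potential aims to copy ωB97M-V/def2-TZVPD. A correction fitted to DFT on similar steps lowered the energy of the saddle point by three tenths of a kcal/mol.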